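`C[C:4](C)=[CH:7]/[CH:3]=[C:9](\N)O`

Four carbon atoms make up the ring in which everything happens here: C9, C3, C7 and C4. What has to be known about them, and what can be read from the drawing alone?

The reactant is `C[C:4](C)=[CH:7]/[CH:3]=[C:9](\N)O`. It is an open chain. C4 carries two methyl groups and is drawn with a double bond to C7. C7 is joined by a single bond to C3. C3 is drawn with a double bond to C9, and C9 carries the amino group and the hydroxyl group. The product is `C[C:4]1(C)[CH:7]=[CH:3][C:9]1(N)O`, a ring of four carbon atoms as drawn. C9-C4 is the new bond, the one that closes the chain. C9-C3 drops to a single bond. C3-C7 rises to a double bond. C4-C7 drops to a single bond. One bond forms and none breaks.

That is all the drawing tells. Three things stay open. How high is the barrier? Where on the path does the transition state lie? Do the four bonds change in one go or in separate phases?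

A measure has to be fixed for any statement on bonding: by bond order is meant the Wiberg bond order in the IAO basis. The energies need their convention too: unless something else is named, an energy here is an electronic energy at B3LYP-D3(BJ)/def2-SVP in the gas phase, and a barrier is counted from the minimum at the reactant end of the path.

Now to the path, from the reactant end. The thing to look at is the gap between the two chain ends, C9 and C4, and what it costs to hold them there. In the calculation, at 23% of the stretch of the path in which the bonds change the electronic energy at B3LYP-D3(BJ)/def2-SVP in the gas phase is 43.7 kcal/mol above the minimum at the reactant end of the path, with C9-C4 at 2.41 Å (bond order 0.23).

Where, then, is the top? According to the computed path, the transition state comes at 42% of the stretch of the path in which the bonds change. A sceptic asks for a judgement by the bonds themselves, and judged by how far the bond changes have come, the transition state is central.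

The next thing to check is the same pair of carbon atoms just past the top. How close are they, and what does the bond order say? There, at 49% of the stretch of the path in which the bonds change the electronic energy at B3LYP-D3(BJ)/def2-SVP in the gas phase is 47.1 kcal/mol above the minimum at the reactant end of the path, with C9-C4 at 2.17 Å (bond order 0.50).

The question of sequence is settled by the run of the bond orders: along the path the bonds change in one stage.

What remains is the height of the climb. The path's own top corresponds to a barrier in electronic energy above the minimum at the reactant end of the path at B3LYP-D3(BJ)/def2-SVP in the gas phase that comes to 47.6 kcal/mol. Does one method alone deserve trust? On the same geometries, a second method yields a barrier in electronic energy above the minimum at the reactant end of the path at ωB97M-V/def2-TZVP//B3LYP-D3(BJ)/def2-SVP in the gas phase that comes to 48.8 kcal/mol.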